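`C[C:3]#[N+:6][O-:1].C/[CH:4]=[CH:9]\Cl>>C[C:3]1=[N:6][O:1][C@H:9](Cl)[C@@H:4]1C`

`C[C:3]#[N+:6][O-:1].CO/[CH:9]=[CH:4]\C>>CO[C@@H:9]1[O:1][N:6]=[C:3](C)[C@@H:4]1C`

Read from left to right, both reactions drawn here are of one class: each is a 1,3-dipolar cycloaddition of a nitrile oxide to an alkene.

Same in both members: the partner acetonitrile oxide, a methyl on C3, then the chain C3, N6, O1, with a positive charge on N6 and a negative charge on O1. Also shared: an alkene whose double bond is C4-C9, with a methyl on C4. Two bonds form, C3-C4 and O1-C9. Nothing breaks outright: C4-C9 drops to a single bond and C3-N6 drops to a double bond. The one change is the group on C9: a chlorine in the chloro member, a methoxy group in the methoxy member. It is drawn cis to the methyl on C4. That group sits directly on a reacting atom, as C9 is the carbon that takes up O1. Each product is an isoxazoline, a five-membered ring running C3, N6, O1, C9, C4, with methyls on C3 and C4 and the changed group on C9, beside the ring oxygen.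

Which barrier is the lower is said only for gaps over 1.0 kcal/mol; the kind of energy and the medium stay the same throughout: electronic energy, in the gas phase; no structure is optimised anew for either level: the geometries are those of B3LYP-D3(BJ)/def2-SVP; either member's barrier starts from the separated molecules.

The chloro member's barrier stands at 12.8 kcal/mol and the methoxy member's at 7.5 kcal/mol at B3LYP-D3(BJ)/def2-SVP; between the two lies a gap of 5.3 kcal/mol, the methoxy member being the lower.

The barriers at ωB97M-V/def2-TZVP are 17.2 kcal/mol for the chloro member and 12.5 kcal/mol for the methoxy member: the two lie 4.7 kcal/mol apart, and the methoxy member has the lower barrier.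

The change from B3LYP-D3(BJ)/def2-SVP to ωB97M-V/def2-TZVP moves the chloro member's barrier by +4.4 kcal/mol and the methoxy member's by +5.0 kcal/mol: the gap (the methoxy member's barrier less the chloro member's) goes from -5.3 kcal/mol to -4.7 kcal/mol and so moves by 0.6 kcal/mol.

Among 781 counted pairs that 884 reactions of the class form, a gap moves by 0.3 kcal/mol in the median where a barrier moves by 4.8 kcal/mol (sizes alone), and by 0.6 kcal/mol or less in eight pairs of ten; among the 445 pairs with a called gap at B3LYP-D3(BJ)/def2-SVP the order is the same at ωB97M-V/def2-TZVP for 409, the other way round for none and too close to call for 36; this pair is one of those counted.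

For a further pair of this class, carry the gap over from B3LYP-D3(BJ)/def2-SVP to ωB97M-V/def2-TZVP unchanged and allow 0.6 kcal/mol, which covers eight cases of ten; a barrier by itself moves by 4.8 kcal/mol in the median, at least twice as far as a gap (0.3 kcal/mol); the 0.6 kcal/mol comes from the spread of the gaps' moves and says nothing of the error of either level.

This pair's own move of the gap, 0.6 kcal/mol, lies within the 0.6 kcal/mol that covers eight cases of ten; the methoxy member has the lower barrier at B3LYP-D3(BJ)/def2-SVP and at ωB97M-V/def2-TZVP alike: the order holds.

How often such an estimate holds was counted on some computed cases of the class; for further cases it may hold less often.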